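`CO[C:8]1=[C:1](C)[C@@H:4]2[CH:10]=[C:5](C)[C@H:2]1[O:9][C:6]2=O>>CO[c:8]1[cH:2][c:5](C)[cH:10][cH:4][c:1]1C.O=[C:6]=[O:9]`

`C[C:5]1=[CH:10][C@@H:4]2[C:6](=O)[O:9][C@H:2]1[C:8](Br)=[C:1]2C>>C[c:5]1[cH:10][cH:4][c:1](C)[c:8](Br)[cH:2]1.O=[C:6]=[O:9]`

The two reactions shown share their class: either one, taken from left to right as drawn, is a retro-Diels-Alder loss of carbon dioxide from the bicyclic adduct of a 2-pyrone and an alkyne.

One group is changed between the two structures: the methoxy member has a methoxy group on C8 where the bromo member has a bromo group. On the left-hand side of each reaction stands one bicyclic molecule, in which a bridge of C6 and O9, with a carbonyl oxygen on C6, links C4 to C2. On the right-hand side stand two molecules, a substituted benzene and carbon dioxide. For both members the same bonds change. C4-C6 and C2-O9 break. C6 and O9 end up in the carbon dioxide, where O9-C6 rises to a double bond. No bond joins two atoms that are unbonded on the left-hand side. C4-C10, C4-C1, C5-C2 and C2-C8, single bonds on the left-hand side, gain double-bond character in the benzene ring; C10-C5 and C1-C8, double bonds on the left-hand side, are ring bonds of that benzene on the right-hand side. On the left-hand side the changed group sits on C8, next to C2, an end of the broken C2-O9, with C1 between C8 and C4. C8 is itself an end of C2-C8 and C1-C8. On the right-hand side the group is a substituent on the benzene ring at C8, with C2 and C1 as ring neighbours.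

Reactants and products keep their gas-phase structures, and the solvent model is applied to these in a single-point calculation; lower means more negative or less positive, and a lower member is named only where the two differ by more than 1.0 kcal/mol; what is compared throughout is the electronic reaction energy at B3LYP-D3(BJ)/def2-SVP; a reaction energy is, for both members, the difference between the separate, relaxed molecules of the two sides, left-hand side subtracted from right-hand side.

In the gas phase the reaction energy of the methoxy member is -47.9 kcal/mol and that of the bromo member -44.3 kcal/mol; the two differ by 3.6 kcal/mol, with the methoxy member the lower.

In a conductor-like polarizable continuum model of acetonitrile, -44.7 kcal/mol is computed as the reaction energy of the methoxy member, -41.2 kcal/mol as that of the bromo member; the difference comes to 3.5 kcal/mol, and the lower value belongs to the methoxy member.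

The difference, the bromo member's reaction energy less the methoxy member's, is itself a reaction energy: that of a formal exchange, the bromo member's reaction run forwards and the methoxy member's run backwards.

Putting the conductor-like model of acetonitrile in place of the gas phase shifts the methoxy member's reaction energy by +3.2 kcal/mol and the bromo member's by +3.1 kcal/mol; the difference reads +3.6 kcal/mol in the gas phase and +3.5 kcal/mol in the conductor-like model of acetonitrile and so changes by 0.1 kcal/mol.

Within the class (326 counted pairs from 245 reactions), the median sizes are 3.1 kcal/mol for the shift of a reaction energy and 0.3 kcal/mol for the change of a difference; in eight pairs out of ten the change stays at 0.5 kcal/mol or less; a lower member can be named in the gas phase in 247 pairs: in the conductor-like model of acetonitrile the same member is lower in 234, the other in none, and the call is too close in 13; that count includes this pair.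

Given a further pair from this class, no correction is applied: the difference in the gas phase is taken over in the conductor-like model of acetonitrile, and eight times out of ten that misses by 0.5 kcal/mol or less; in 234 of the 247 ranked pairs the lower member stays the same; for a single reaction energy the median shift is 3.1 kcal/mol, two times the difference's 0.3 kcal/mol or more; whether the continuum model is right in itself, these counts do not say.

The rule, applied to this pair, misses by 0.1 kcal/mol, within the 0.5 kcal/mol allowed; the ranking is the same both times: the methoxy member lies lower in the gas phase and in the conductor-like model of acetonitrile.

How often such an estimate holds was counted on some computed cases of the class; for further cases it may hold less often.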